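Notes on one step: `[H]/[N:9]=[C:5](\C)CC.C[CH2:8][OH:2]>>CC[C:5](C)([NH:9][CH2:8]C)[OH:2]`.

The forecaster thought of a four-centre exchange at first sight. From the drawing alone: C5 bears a methyl and an ethyl group, N9 bears a hydrogen, and C8 is bonded to O2 and to a methyl group. Two bonds form, C8-N9 and O2-C5; C8-O2 breaks, and C5-N9 drops to a single bond. The forecaster reasoned that C8 would pass from O2 to N9 while O2 would close onto C5. It pictured the four reacting atoms as a ring, so that N9 would have to reach C8 from the side O2 would leave by. The forecaster judged that such front-side attack at a saturated carbon would be awkward. It argued that O2 would be a poor leaving group and that N9 would be only a modest nucleophile. The forecaster concluded that all of these costs would show up in the barrier. It assumed that the bonds traded would leave little thermodynamic bias either way. The transition state should then sit near the middle of the path, with C8-O2 and C8-N9 stretched to similar lengths.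

Now the calculation. Partner A is `C[CH2:8][OH:2]`, which bears O2 and C8, and partner B is `[H]/[N:9]=[C:5](\C)CC`, which bears C5 and N9. The path has a single stage, and the saddle point has a single imaginary frequency of 647i cm-1.

Take the new bond to N9. Its end value is C8-N9 at 1.46 Å at the product end of the path, and the optimised structure has C8-N9 at 2.36 Å at the transition state. The forecast of 2.05 Å for C8-N9 was 0.31 Å too short.

The breaking bond starts as C8-O2 at 1.42 Å at the reactant end of the path, and the saddle point has C8-O2 at 2.01 Å at the transition state. The forecast of 2.05 Å for C8-O2 was 0.04 Å too long, which counts as a hit. Then there is O2-C5 at 1.59 Å, with O2-C5 at 1.44 Å at the product end of the path as its end value.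

How far has each bond come? The charges are IAO charges and the bond orders are of Wiberg's kind, in the IAO basis, at B3LYP-D3(BJ)/def2-SVP. The saddle structure carries C8-N9 with a bond order of 0.39 at the transition state, O2-C5 with a bond order of 0.67 and C8-O2 with a bond order of 0.42. The drawn double bond stands as C5-N9 with a bond order of 1.26. In terms of progress, C8-N9 has made 38% of its change in bond order, and O2-C5 has made 73% of its change in bond order. C8-O2 has made 57% of its change in bond order. On average the three forming and breaking bonds stand at 56% of their change in bond order, with a synchronicity of 0.84 at the transition state. On the position along the path, the blind forecast that the transition state would be central holds: the transition state is central.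

Charge moves between the molecules: partner A has given up 0.15 e of charge at the transition state, and partner B has taken up 0.15 e of charge at the transition state. The nitrogen goes from N9 with a charge of -0.45 e at the reactant end of the path to N9 with a charge of -0.63 e at the transition state. For the carbon at the other end of the double bond, the pair is C5 with a charge of 0.20 e at the reactant end of the path and C5 with a charge of 0.31 e at the transition state.

Now the costs. The level is M06-2X/def2-TZVP//B3LYP-D3(BJ)/def2-SVP in the gas phase and the energies are given in electronic energy, unless something else is named; a barrier is counted from the separated molecules. Partner A carries an electronic distortion energy of partner A of 55.3 kcal/mol at B3LYP-D3(BJ)/def2-SVP in the gas phase. Partner B carries an electronic distortion energy of partner B of 23.1 kcal/mol at B3LYP-D3(BJ)/def2-SVP in the gas phase. Between them stands an electronic interaction energy of -5.0 kcal/mol between the two distorted partners at the transition state at B3LYP-D3(BJ)/def2-SVP in the gas phase. The frontier orbitals offer a gap of 7.4 eV from the HOMO of partner A to the LUMO of partner B at B3LYP-D3(BJ)/def2-SVP, and the other pairing has a gap of 8.2 eV from the HOMO of partner B to the LUMO of partner A at B3LYP-D3(BJ)/def2-SVP.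

That leaves the height of the saddle point. One figure is a 73.3 kcal/mol barrier in electronic energy above the separated molecules at B3LYP-D3(BJ)/def2-SVP in the gas phase. The figure to keep is an 81.7 kcal/mol barrier in electronic energy above the separated molecules at M06-2X/def2-TZVP//B3LYP-D3(BJ)/def2-SVP in the gas phase. The blind forecast of 55.0 kcal/mol for the barrier in electronic energy above the separated molecules at M06-2X/def2-TZVP//B3LYP-D3(BJ)/def2-SVP in the gas phase was 26.7 kcal/mol too low.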